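`CC(=O)[N-:6][N+:4](C)=[CH2:1].Fc1cc(F)cc([C:7]#[CH:5])c1>>CC(=O)[N:6]1[N:4](C)[CH2:1][C:7](c2cc(F)cc(F)c2)=[CH:5]1`

`CC(=O)[N-:6][N+:4](C)=[CH2:1].N#CC[C:7]#[CH:5]>>CC(=O)[N:6]1[N:4](C)[CH2:1][C:7](CC#N)=[CH:5]1`

The two reactions shown share their class: either one, taken from left to right as drawn, is a 1,3-dipolar cycloaddition of an azomethine imine to an alkyne.

The left-hand side of both the 3,5-difluorophenyl member and the cyanomethyl member holds the same azomethine imine, an open chain of C1, N4 and N6. C1 is a methylene end, doubly bonded to N4, which carries a methyl group and the formal positive charge; N6 carries an acetyl group and the formal negative charge. Beside this molecule stands a terminal alkyne, whose triple bond joins C5, the carbon with the hydrogen, to C7. The right-hand side of each reaction is a single uncharged molecule with a new five-membered ring. Two bonds form, C1-C7 and N6-C5, and they close that ring, which runs through N6, N4, C1, C7 and C5. C1-N4 drops to a single bond, C7-C5 drops to a double bond, and the formal charges on N4 and N6 are gone. The one group that is changed is the substituent on C7. The 3,5-difluorophenyl member has a 3,5-difluorophenyl group there, bonded through a ring carbon, with its two fluorine atoms further off. The cyanomethyl member has a cyanomethyl group there, bonded through its methylene carbon, with the cyano group further off. On each side the group sits directly on C7, an atom whose bonds change: an alkyne carbon on the left, a ring carbon on the right.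

Gas phase and electronic energy are common to the four reaction energies; the structures of reactants and products were optimised once, at B3LYP-D3(BJ)/def2-SVP, and both levels use them; for both members the reaction energy is taken between the separate, relaxed molecules of the two sides, right-hand side less left-hand side; lower means more negative or less positive, and a lower member is named only where the two differ by more than 1.0 kcal/mol.

The 3,5-difluorophenyl member's reaction energy at B3LYP-D3(BJ)/def2-SVP amounts to -67.1 kcal/mol, the cyanomethyl member's to -67.9 kcal/mol: too close to call, the difference being 0.8 kcal/mol.

At B3LYP-D3(BJ)/def2-TZVP the 3,5-difluorophenyl member shows a reaction energy of -58.7 kcal/mol, the cyanomethyl member one of -59.9 kcal/mol, so that the cyanomethyl member lies 1.2 kcal/mol lower.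

On paper, the cyanomethyl member's reaction forwards and the 3,5-difluorophenyl member's backwards add up to an exchange, whose energy is the cyanomethyl member's reaction energy less the 3,5-difluorophenyl member's.

Between B3LYP-D3(BJ)/def2-SVP and B3LYP-D3(BJ)/def2-TZVP the shifts in reaction energy are +8.4 kcal/mol for the 3,5-difluorophenyl member, +8.0 kcal/mol for the cyanomethyl member; the difference reads -0.8 kcal/mol at B3LYP-D3(BJ)/def2-SVP and -1.2 kcal/mol at B3LYP-D3(BJ)/def2-TZVP and so changes by 0.4 kcal/mol.

Within the class (263 counted pairs from 257 reactions), the median sizes are 9.1 kcal/mol for the shift of a reaction energy and 0.4 kcal/mol for the change of a difference; in eight pairs out of ten the change stays at 0.8 kcal/mol or less; for the 197 pairs that can be ranked at B3LYP-D3(BJ)/def2-SVP, the ranking at B3LYP-D3(BJ)/def2-TZVP is the same in 189, reversed in none and too close to call in 8; this pair is one of the pairs counted for the class.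

On a further pair from this class, the difference at B3LYP-D3(BJ)/def2-SVP serves as the estimate at B3LYP-D3(BJ)/def2-TZVP, to within 0.8 kcal/mol eight times out of ten; of the 197 ranked pairs the ranking survives in 189; one reaction energy alone shifts by 9.1 kcal/mol in the median, at least double the 0.4 kcal/mol of a difference; whether either level is right in itself, these counts do not say.

This pair's own difference changes by 0.4 kcal/mol between the two settings, within the rule's 0.8 kcal/mol; and a ranking is possible at B3LYP-D3(BJ)/def2-TZVP (the cyanomethyl member lower) but not at B3LYP-D3(BJ)/def2-SVP.

How often such an estimate holds was counted on some computed cases of the class; for further cases it may hold less often.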